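How high is the barrier of this step, and from where is that number counted?

Start with what is drawn: `C[Si](C)(C)[C@@H:9]1[C:1](=O)[CH:6]=[C:7]1C(F)F>>C[Si](C)(C)/[CH:9]=[C:7](\C(F)F)[CH:6]=[C:1]=O`. The left side has a four-membered ring. C9 is its saturated carbon, and it bears the trimethylsilyl group and one hydrogen. Its neighbours in the ring are C1, the carbonyl carbon, and C7, which bears the difluoromethyl group. C7 is joined to C6 by the ring double bond, and C6 bears one hydrogen. Reading across the arrow, C1-C9 breaks, C7-C9 rises to a double bond, C1-C6 rises to a double bond, and C6-C7 drops to a single bond.

As drawn, from left to right, this step is an electrocyclic ring opening of a cyclobutenone to a vinylketene.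

The forecaster expected the silyl group on C9 to make the scission of C1-C9 easier. The forecaster judged that the difluoromethyl group on C7 would pull electron density and lower the barrier as well. The forecaster reasoned that opening the four-membered ring would be the main driving force. It expected the new conjugation between alkene and ketene to add to this, so the step should release energy. It also thought the lost conjugation of the ring alkene with the carbonyl would work against that release.

Now we need one convention for the count: barriers are counted from the reactant at its lowest located minimum; unless something else is named they are given in electronic energy, in the gas phase, at ωB97M-V/def2-TZVP//B3LYP-D3(BJ)/def2-SVP. The calculation finds a barrier of 29.3 kcal/mol in electronic energy above the reactant at its lowest located minimum at ωB97M-V/def2-TZVP//B3LYP-D3(BJ)/def2-SVP in the gas phase. The blind forecast of 26.0 kcal/mol for the barrier in electronic energy above the reactant at its lowest located minimum at ωB97M-V/def2-TZVP//B3LYP-D3(BJ)/def2-SVP in the gas phase lies 3.3 kcal/mol under the calculated value.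

Your second question has another answer as well, because the path starts from a minimum of its own. Counted from there, the saddle point has a barrier of 29.2 kcal/mol in electronic energy above the minimum at the reactant end of the path at ωB97M-V/def2-TZVP//B3LYP-D3(BJ)/def2-SVP in the gas phase.

The geometries can also stay in place while the method of the energy changes. The barrier in electronic energy above the reactant at its lowest located minimum in the gas phase, always with the saddle point and the minima on both sides as optimised at B3LYP-D3(BJ)/def2-SVP, comes to 26.1 kcal/mol at B3LYP-D3(BJ)/def2-SVP, 24.8 kcal/mol at B3LYP-D3(BJ)/def2-TZVP, 29.8 kcal/mol at M06-2X/6-31G(d), 30.6 kcal/mol at ωB97X-D/6-311+G(d,p) and 29.3 kcal/mol at ωB97M-V/def2-TZVP. Each of these can be set against the method that made the geometries. For the larger basis, going from B3LYP-D3(BJ)/def2-SVP to B3LYP-D3(BJ)/def2-TZVP//B3LYP-D3(BJ)/def2-SVP, in electronic energy in the gas phase, lowers the barrier, counted from the reactant at its lowest located minimum, by 1.3 kcal/mol. Next, going from B3LYP-D3(BJ)/def2-SVP to M06-2X/6-31G(d)//B3LYP-D3(BJ)/def2-SVP, in electronic energy in the gas phase, raises the barrier, counted from the reactant at its lowest located minimum, by 3.7 kcal/mol. Then, going from B3LYP-D3(BJ)/def2-SVP to ωB97X-D/6-311+G(d,p)//B3LYP-D3(BJ)/def2-SVP, in electronic energy in the gas phase, raises the barrier, counted from the reactant at its lowest located minimum, by 4.5 kcal/mol.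

That leaves where the step leads. The path ends with a 0.7 kcal/mol reaction energy in electronic energy between the minima at the two ends of the path at ωB97M-V/def2-TZVP//B3LYP-D3(BJ)/def2-SVP in the gas phase. The same two ends also carry a -1.0 kcal/mol reaction energy in electronic energy between the minima at the two ends of the path at B3LYP-D3(BJ)/def2-SVP in the gas phase. The two sides as relaxed molecules have a -1.5 kcal/mol reaction energy in electronic energy between the separate, relaxed molecules of the two sides at ωB97M-V/def2-TZVP//B3LYP-D3(BJ)/def2-SVP in the gas phase. The blind forecast of -10.0 kcal/mol for the reaction energy in electronic energy between the separate, relaxed molecules of the two sides at ωB97M-V/def2-TZVP//B3LYP-D3(BJ)/def2-SVP in the gas phase lies 8.5 kcal/mol under the calculated value.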